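In `CO[CH:4]=[CH2:10].FC(F)(F)c1cccc([C:6](=[O:9])[O:8][OH:5])c1>>CO[C@@H:4]1[CH2:10][O:5]1.FC(F)(F)c1cccc([C:6]([OH:9])=[O:8])c1`, three bonds have to form and two have to break: C10-O5, C4-O5 and H5-O9 form, while O5-H5 and O5-O8 break. O5 ends up bridging C4 and C10, and H5 ends up on O9. The methoxy group stays on C4, and the ring bearing the trifluoromethyl group takes no part in the drawn changes. The step drawn here, read from left to right, is an epoxidation of an alkene by a peracid (the Prilezhaev reaction).

What has to be known before anyone quotes a barrier for this step? Which kind of energy is meant, from which zero is it counted, and at which level? How far does the number move when one of these choices moves? A starting convention is needed. Unless something else is named, barriers are counted from the separated molecules and given in electronic energy, in the gas phase, at ωB97M-V/def2-TZVP//B3LYP-D3(BJ)/def2-SVP. On that convention, the saddle point stands at a barrier that comes to 19.7 kcal/mol above the separated molecules, in electronic energy at ωB97M-V/def2-TZVP//B3LYP-D3(BJ)/def2-SVP in the gas phase.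

That number describes a motionless molecule, which raises the next question: what happens once vibrations enter? The step shows a barrier that comes to 19.7 kcal/mol above the separated molecules, in electronic energy with zero-point energy at ωB97M-V/def2-TZVP//B3LYP-D3(BJ)/def2-SVP in the gas phase. Next, the step has a barrier that comes to 19.7 kcal/mol above the separated molecules, in enthalpy at ωB97M-V/def2-TZVP//B3LYP-D3(BJ)/def2-SVP in the gas phase.

Free energy needs two further choices to be named, the treatment of the low modes and the standard state. Taking the modes as they stand, the calculation reports a barrier that comes to 30.7 kcal/mol above the separated molecules, in free energy (harmonic, 1 atm) at ωB97M-V/def2-TZVP//B3LYP-D3(BJ)/def2-SVP in the gas phase. With the other treatment of the low modes, the step carries a barrier that comes to 32.3 kcal/mol above the separated molecules, in free energy (low modes after Grimme, 1 atm) at ωB97M-V/def2-TZVP//B3LYP-D3(BJ)/def2-SVP in the gas phase.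

The standard state of a free energy in a dissolved system is the fixed reference concentration of each species at which that free energy is quoted. On the molar footing, the step comes out with a barrier that comes to 28.8 kcal/mol above the separated molecules, in free energy (harmonic, 1 M) at ωB97M-V/def2-TZVP//B3LYP-D3(BJ)/def2-SVP in the gas phase. Its counterpart on the same footing is a barrier that comes to 30.4 kcal/mol above the separated molecules, in free energy (low modes after Grimme, 1 M) at ωB97M-V/def2-TZVP//B3LYP-D3(BJ)/def2-SVP in the gas phase.

One choice remains open: how much of the electronic number hangs on the method, with the geometries held fixed? Level after level on the same structures (the saddle point and the minima on both sides, from B3LYP-D3(BJ)/def2-SVP), the barrier in electronic energy above the separated molecules in the gas phase reads 8.0 kcal/mol at B3LYP-D3(BJ)/def2-SVP, 11.8 kcal/mol at PBE0-D3(BJ)/def2-SVP, 19.1 kcal/mol at ωB97X-D/def2-TZVP and 19.7 kcal/mol at ωB97M-V/def2-TZVP. Put as a shift, going from B3LYP-D3(BJ)/def2-SVP to PBE0-D3(BJ)/def2-SVP//B3LYP-D3(BJ)/def2-SVP, in electronic energy in the gas phase, raises the barrier, counted from the separated molecules, by 3.8 kcal/mol. In the same way, going from B3LYP-D3(BJ)/def2-SVP to ωB97X-D/def2-TZVP//B3LYP-D3(BJ)/def2-SVP, in electronic energy in the gas phase, raises the barrier, counted from the separated molecules, by 11.1 kcal/mol.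

Where does the step lead?

The path has a reaction energy of -54.6 kcal/mol between the minima at the two ends of the path, in electronic energy at B3LYP-D3(BJ)/def2-SVP in the gas phase. The calculation reports a reaction energy of -54.4 kcal/mol between the minima at the two ends of the path, in electronic energy at ωB97M-V/def2-TZVP//B3LYP-D3(BJ)/def2-SVP in the gas phase.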